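I start where the forecaster started. It saw the structures, the bonds that change, the level and the medium. It saw no number of the calculation. I take the same seat for now, and I allow myself no energy yet.

The step as drawn runs `C/[C:2]([CH3:5])=[C:3](\C)[C:6](c1c(F)c(F)c(F)c(F)c1F)=[O:4]>>C[C:2](=[CH2:5])/[C:3](C)=[C:6](/c1c(F)c(F)c(F)c(F)c1F)[OH:4]`.

I read the drawing atom by atom. C5 is a methyl carbon on C2, and H5 is one of its hydrogens. C2 also carries another methyl group. C2 is double-bonded to C3. C3 carries a methyl group and C6. C6 carries the pentafluorophenyl ring and the carbonyl oxygen O4. That gives me an open chain of C5, C2, C3, C6 and O4, with H5 on its carbon end and a bare oxygen on the other.

The step drawn here, read from left to right, is a [1,5] sigmatropic shift of hydrogen from a methyl group, cis to the carbonyl group, to the oxygen of an enone or enal, giving a dienol.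

Now the bookkeeping from the drawing. H5-O4 forms. H5-C5 breaks. C5-C2 rises to a double bond. C2-C3 drops to a single bond. C3-C6 rises to a double bond. C6-O4 drops to a single bond. I have the changes written down, and I move on to the reasoning.

The forecaster reasoned that the hydrogen would travel through a cyclic transition state. It pictured that hydrogen shared between carbon and oxygen. It thought a carbon-hydrogen bond of a methyl group would have to be largely broken. The barrier was thought to be the price of that broken bond. The forecaster expected the pentafluorophenyl group to make O4 a poorer acceptor for the hydrogen. It reasoned that the same group would also ease the partial negative charge on the oxygen-carbon fragment. The forecaster assumed the change from ketone to dienol would be uphill in free energy, so the transition state should be late. It expected the hydrogen to sit closer to oxygen than to carbon there. It guessed a value for the barrier and a length for each of H5-O4 and H5-C5.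

Now I leave that seat and go to the calculation. I take the energies, then the two bonds at H5, then the chain.

Here the level is ωB97M-V/def2-TZVP//B3LYP-D3(BJ)/def2-SVP in the gas phase, energies are told in free energy (low modes after Grimme, 1 M) and a barrier is measured from the reactant at its lowest located minimum, save where something else is named.

How high is the climb? The climb comes out as a 27.2 kcal/mol barrier at ωB97M-V/def2-TZVP//B3LYP-D3(BJ)/def2-SVP in the gas phase, in free energy (low modes after Grimme, 1 M), above the reactant at its lowest located minimum.

The blind forecast of 34.0 kcal/mol for the barrier in free energy (low modes after Grimme, 1 M) above the reactant at its lowest located minimum at ωB97M-V/def2-TZVP//B3LYP-D3(BJ)/def2-SVP in the gas phase turned out 6.8 kcal/mol too high.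

For the whole step I have an 8.5 kcal/mol reaction energy at ωB97M-V/def2-TZVP//B3LYP-D3(BJ)/def2-SVP in the gas phase, in free energy (low modes after Grimme, 1 M), between the reactant and the product, each at its lowest located minimum.

That settles the energies. Next the carbon side of the moving hydrogen. The path opens with H5-C5 measuring 1.10 Å at the reactant end of the path. Next comes H5-C5 measuring 1.38 Å at the transition state.

The forecast of 1.40 Å for H5-C5 turned out 0.02 Å too long, which counts as a hit.

I cross to the oxygen side. The optimised saddle point has H5-O4 measuring 1.25 Å.

The forecast of 1.30 Å for H5-O4 turned out 0.05 Å too long, which counts as a hit.

The path closes with H5-O4 measuring 0.97 Å at the product end of the path.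

Lengths alone leave me short of a full account, so I open the electronic side of the structure.

The bond orders are of Wiberg's kind, in the IAO basis and the charges are IAO charges, at B3LYP-D3(BJ)/def2-SVP.

What does the moving hydrogen carry? I note 0.16 e on H5 at the reactant end of the path and 0.27 e on H5 at the transition state. Its carbon partner comes next. For that atom I note -0.39 e on C5 at the reactant end of the path and -0.45 e on C5 at the transition state.

Back to the bonds, at the saddle point. The two bonds to the hydrogen show a bond order of 0.43 for H5-C5 and a bond order of 0.42 for H5-O4. The carbon end of the chain shows a bond order of 1.38 for C5-C2 and a bond order of 1.32 for C2-C3. The oxygen end shows a bond order of 1.38 for C3-C6 and a bond order of 1.38 for C6-O4.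

How far has each bond come? I take the breaking bond: H5-C5 has made 56% of its change in bond order. I take the forming bond: H5-O4 has made 51% of its change in bond order. I put the pair side by side.

The two forming and breaking bonds have made 53% of their change in bond order on average. H5-C5 and H5-O4 are about equally far along at the transition state. Along the path the bonds change in one stage.

One question is left, the look of the transition state. The blind forecast that the transition state would be late does not hold: the transition state is central.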